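`O=[C:1]1[CH:2]=[C:9](c2ccccc2)[C@@H:6]1C(F)(F)F>>O=[C:1]=[CH:2]/[C:9](c1ccccc1)=[CH:6]\C(F)(F)F`

`CC[C@H:6]1[C:1](=O)[CH:2]=[C:9]1c1ccccc1>>CC/[CH:6]=[C:9](/c1ccccc1)[CH:2]=[C:1]=O`

As drawn, from left to right, either reaction is an electrocyclic ring opening of a cyclobutenone to a vinylketene.

The one change in constitution between the two structures is the group on C6: the trifluoromethyl member carries a trifluoromethyl group there, and the ethyl member carries an ethyl group. Everything else in the two drawings is the same, apart from the reactants' opposite handedness at C6, which does not affect the barriers. Each starting molecule is a four-membered carbon ring holding a ketone and a ring double bond, with a phenyl group as a substituent. By the labels, C1 is the ketone carbon, C2 bears a hydrogen, C9 bears the phenyl group, and C6 bears a hydrogen and the varied group. C6 closes the ring back to C1, and C2 and C9 share the ring double bond. In both members the same bonds change. C1-C6 breaks and the ring opens. C1-C2 rises to a double bond, C9-C6 rises to a double bond, and C2-C9 drops to a single bond. The varied group sits directly on a reacting atom: C6 is one end of the breaking bond and also one end of the new double bond to C9. Each product is an open chain: C1 holds its oxygen and C2 by double bonds, C2 is joined to C9, and C9 carries the phenyl group and the double bond to C6, which keeps the trifluoromethyl or ethyl group. Each product is an isomer of its reactant.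

The energies in both media rest on the geometries optimised in the gas phase; every barrier below is an electronic energy at B3LYP-D3(BJ)/def2-SVP; for either member a barrier is the height above the reactant at its lowest located minimum; two barriers that lie 1.0 kcal/mol or less apart count as too close to call. The trifluoromethyl member's barrier stands at 25.3 kcal/mol and the ethyl member's at 28.5 kcal/mol in the gas phase; the gap is 3.2 kcal/mol, and the lower barrier is the trifluoromethyl member's. The trifluoromethyl member comes to a barrier of 26.9 kcal/mol in a conductor-like polarizable continuum model of acetonitrile, the ethyl member to one of 30.6 kcal/mol: the two lie 3.7 kcal/mol apart, and the trifluoromethyl member has the lower barrier. From the gas phase to the conductor-like model of acetonitrile the trifluoromethyl member's barrier moves by +1.6 kcal/mol and the ethyl member's by +2.1 kcal/mol; the gap between the two, counted as the ethyl member's barrier less the trifluoromethyl member's, changes from +3.2 kcal/mol to +3.7 kcal/mol, by 0.5 kcal/mol. Over 350 counted pairs, made of 307 reactions of this class, a gap moves by 0.4 kcal/mol in the median where a barrier moves by 1.4 kcal/mol (sizes alone), and by 0.7 kcal/mol or less in eight pairs of ten; among the 237 pairs with a called gap in the gas phase the order is the same in the conductor-like model of acetonitrile for 213, the other way round for none and too close to call for 24; this pair is among those counted. Turning to a further pair of the class, the gap in the conductor-like model of acetonitrile is estimated as the gap in the gas phase, plus or minus 0.7 kcal/mol in eight cases of ten; a single barrier is another matter: its median move, 1.4 kcal/mol, is at least twice the gap's, 0.4 kcal/mol; these numbers are on the change of medium alone, not on how true the continuum model is. This pair's gap moves by 0.5 kcal/mol, within the 0.7 kcal/mol that eight of ten keep; the trifluoromethyl member has the lower barrier in the gas phase and in the conductor-like model of acetonitrile alike: the order holds.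

How often such an estimate holds was counted on some computed cases of the class; for further cases it may hold less often.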